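Start with the two substrates as drawn, `OC[O:9][CH2:3][NH:8][CH3:2]` and `CN(C)[O:9][CH2:3][NH:8][CH3:2]`. Each has a methyl carbon C2 on the nitrogen N8, a methylene carbon C3 linking N8 to the oxygen O9, and one outer group on O9. That outer group is all that separates the pair: hydroxymethyl in one member, dimethylamino in the other. The reaction is a methyl shift from nitrogen to oxygen, drawn for the hydroxymethyl member as `OC[O:9][CH2:3][NH:8][CH3:2]>>OC[O:9][CH3:2].[NH:8]=[CH2:3]`. C2-O9 forms, C2-N8 breaks, C3-O9 breaks, and C3-N8 rises to a double bond. The methylene and the nitrogen leave as `[CH2:3]=[NH:8]`, and the methyl ends up on O9, giving `[CH3:2][O:9]CO` in one member and `[CH3:2][O:9]N(C)C` in the other. The reacting atoms C2, N8, C3 and O9 form a ring of four atoms at the transition state. The changed group stands directly on O9, an atom where one bond forms and another breaks.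

From the structures the forecaster reasoned that O9 must act both as a leaving group from C3 and as a nucleophile toward C2. It reasoned that anything helping O9 in those two roles should lower the barrier. The forecaster argued that the nitrogen lone pair beside O9 in the dimethylamino member would make that oxygen unusually nucleophilic and readier to leave C3. The forecaster expected the hydroxyl oxygen of the hydroxymethyl member to withdraw electrons and give O9 less help in both roles, a mistake as to the leaving role, since electron withdrawal normally makes a better leaving group. The forecaster concluded that the dimethylamino member would have the lower barrier, and it guessed a figure for the gap as well.

Barriers are counted from the minimum at the reactant end of the path; unless something else is named they are given in electronic energy, in the gas phase, at ωB97M-V/def2-TZVP//B3LYP-D3(BJ)/def2-SVP. The blind forecast that the dimethylamino member would have the lower barrier holds: the barrier in electronic energy above the minimum at the reactant end of the path at ωB97M-V/def2-TZVP//B3LYP-D3(BJ)/def2-SVP in the gas phase for the dimethylamino member, 91.0 kcal/mol, is lower than that for the hydroxymethyl member, 98.2 kcal/mol. As for the size of the gap, the blind forecast of 4.0 kcal/mol for the gap by which the dimethylamino member would lie below the other, both barriers taken in electronic energy above the minimum at the reactant end of the path at ωB97M-V/def2-TZVP//B3LYP-D3(BJ)/def2-SVP in the gas phase, came out 3.2 kcal/mol too small. In the calculation, the barrier in electronic energy above the minimum at the reactant end of the path at ωB97M-V/def2-TZVP//B3LYP-D3(BJ)/def2-SVP in the gas phase of the dimethylamino member lies 7.2 kcal/mol below that of the hydroxymethyl member.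

Now to the two transition states. By bond order is meant the Wiberg bond order in the IAO basis, by charge the IAO charge, at B3LYP-D3(BJ)/def2-SVP. The bonds to ask about are then C3-O9 and C2-O9, the two that meet at the oxygen carrying the changed group. C3-O9 is further along than C2-O9 at the transition state of the dimethylamino member. For the hydroxymethyl member, the useful comparison is with C2-N8, the bond opposite in the ring. At the transition state of the hydroxymethyl member, C3-O9 is less advanced than C2-N8.

Charges on the four ring atoms come next, beginning at O9. The charge on O9 at the transition state of the hydroxymethyl member, -0.35 e, is more positive than that at the transition state of the dimethylamino member, -0.41 e. Its neighbour in the ring is C3, and there the charge on C3 at the transition state of the dimethylamino member, -0.05 e, is more negative than that at the transition state of the hydroxymethyl member, 0.04 e. On the migrating methyl carbon, the charge on C2 at the transition state of the hydroxymethyl member, -0.23 e, is more positive than that at the transition state of the dimethylamino member, -0.27 e. At the nitrogen, the charge on N8 at the transition state of the hydroxymethyl member, -0.56 e, is more negative than that at the transition state of the dimethylamino member, -0.39 e.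

How evenly do the bonds change? The synchronicity at the transition state of the hydroxymethyl member, 0.83, and that at the transition state of the dimethylamino member, 0.87, are about the same. Along the path, the transition state is central in both members. Where the step ends, the reaction energy in electronic energy between the minima at the two ends of the path at ωB97M-V/def2-TZVP//B3LYP-D3(BJ)/def2-SVP in the gas phase for the hydroxymethyl member, 16.7 kcal/mol, is higher than that for the dimethylamino member, 14.7 kcal/mol.

How far have the forming and breaking bonds come overall? The mean share of their change in bond order that the three forming and breaking bonds have made at the transition state of the dimethylamino member, 55%, is larger than that at the transition state of the hydroxymethyl member, 45%. Does the share of bond change go along with the barrier in this pair?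

In this pair the lower barrier in electronic energy above the minimum at the reactant end of the path at ωB97M-V/def2-TZVP//B3LYP-D3(BJ)/def2-SVP in the gas phase goes with the larger mean share of their change in bond order that the three forming and breaking bonds have made at the transition state.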